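`C[CH2:2][CH2:1][OH:5].N/[N:4]=[CH:7]\O`

Two bonds have to be made here, C2-C7 and H5-N4, and two have to be broken, C1-C2 and O5-H5. The reaction as drawn is `C[CH2:2][CH2:1][OH:5].N/[N:4]=[CH:7]\O>>[O:5]=[CH2:1].C[CH2:2][CH:7](O)[NH:4]N`. On the left stands `C[CH2:2][CH2:1][OH:5]`: O5 carries H5 and sits on C1, and C1 is joined to C2, which bears a methyl group. Beside it stands `N/[N:4]=[CH:7]\O`, with N4 doubly bonded to C7, a hydroxyl group on C7 and an amino group on N4. On the right stand `[O:5]=[CH2:1]` and `C[CH2:2][CH:7](O)[NH:4]N`. C1-O5 rises to a double bond. C7-N4 drops to a single bond. The ethyl group made of C2 and its methyl ends on C7, and H5 ends on N4; the hydroxyl and amino groups stay where they are drawn. The atoms involved are C1, C2, C7, N4, H5 and O5, and at the transition state these reacting atoms form a ring of six atoms.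

For the energies, what follows is electronic energy at B3LYP-D3(BJ)/def2-SVP in the gas phase wherever nothing else is named, with each barrier counted from the complex of the two partners. Throughout, the bond orders are of Wiberg's kind, in the IAO basis. What lengths do O5-H5 and H5-N4 have partway up the path? The calculation finds that at 25% of the stretch of the path in which the bonds change the electronic energy at B3LYP-D3(BJ)/def2-SVP in the gas phase is 65.6 kcal/mol above the complex of the two partners, with C2-C7 at 2.55 Å (bond order 0.05), H5-N4 at 1.33 Å (0.37), C1-C2 at 1.97 Å (0.79), O5-H5 at 1.18 Å (0.51).

How high is the saddle point on the ring of C1, C2, C7, N4, H5 and O5? In the calculation the climb comes out as a barrier of 79.0 kcal/mol in electronic energy above the complex of the two partners at B3LYP-D3(BJ)/def2-SVP in the gas phase. Beside it stands a barrier of 85.2 kcal/mol in electronic energy above the complex of the two partners at ωB97M-V/def2-TZVP//B3LYP-D3(BJ)/def2-SVP in the gas phase.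

Where does the transition state lie on the way from O5-H5 to H5-N4? The transition state comes at 46% of the stretch of the path in which the bonds change, and judged by how far the bond changes have come, the transition state is late.

Do C2-C7, C1-C2, O5-H5 and H5-N4 change together or one after the other? Along the path O5-H5 changes before C2-C7, along the path C2-C7 lags behind H5-N4, and along the path C1-C2 changes before C2-C7. The path runs in one stage.

Which of the two new bonds, C2-C7 or H5-N4, has come further at the transition state? H5-N4 is further along than C2-C7 at the transition state.

Where is each of the two bonds to H5 half changed? O5-H5 is half changed at 28% of the stretch of the path in which the bonds change, and H5-N4 is half changed at 29% of that stretch.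

And the two carbon-carbon bonds, C1-C2 and C2-C7? C1-C2 is half changed at 43% of that stretch, and C2-C7 is half changed at 63% of that stretch.

What do C2-C7 and C1-C2 look like beyond the saddle point? In the calculation, at 99% of the stretch of the path in which the bonds change the electronic energy at B3LYP-D3(BJ)/def2-SVP in the gas phase is 50.9 kcal/mol above the complex of the two partners, with C2-C7 at 1.82 Å (bond order 0.85), H5-N4 at 1.01 Å (0.86), C1-C2 at 2.59 Å (0.04), O5-H5 at 1.91 Å (0.04). The point at 99% of that stretch is not the path's end: its energy stands 32.3 kcal/mol above the minimum at the product end of the path. The path as a whole has a reaction energy in electronic energy between the minima at the two ends of the path at B3LYP-D3(BJ)/def2-SVP in the gas phase that comes to 18.6 kcal/mol.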